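`C/[C:6](O)=[C:1](/N)[CH2:7][CH:2]=O`

Start with the bookkeeping, and take your time over it. C7-C6 forms, C1-C2 forms, and C7-C2 breaks. That is the whole list of bonds made and lost, and you can read it straight off the two structures. The reactant is `C/[C:6](O)=[C:1](/N)[CH2:7][CH:2]=O`. In it C6 carries a methyl group and a hydroxyl group, C1 carries the amino group, and the two carbons share a double bond. C1 is also joined to the methylene carbon C7, and C7 holds the aldehyde carbon C2.

Now look at the product, `C[C:6]1(O)[C:1](N)([CH:2]=O)[CH2:7]1`. What has happened to the aldehyde group? It has left the methylene carbon and now stands on the carbon with the amino group. And the methylene carbon? It has bonded to the carbon with the hydroxyl group, so a three-membered ring of carbons closes. C6-C1 drops to a single bond, as you see in the drawing. At the transition state the reacting atoms C1, C2, C7 and C6 form a ring of four atoms.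

So you have three questions to carry along the path. Where does the transition state lie? How high is it? And does the old bond of the aldehyde carbon give way while the new bonds close, or in some sequence?

Two conventions, and then we walk. For the bonds, bond orders are Wiberg bond orders in the IAO basis. For the heights, energies are given in electronic energy at B3LYP-D3(BJ)/def2-SVP in the gas phase, unless something else is named, and a barrier is counted from the minimum at the reactant end of the path.

Begin at the reactant end and look at the aldehyde carbon, which stands between its old partner and its new one. The calculation finds that at 1% of the stretch of the path in which the bonds change the electronic energy at B3LYP-D3(BJ)/def2-SVP in the gas phase is 41.8 kcal/mol above the minimum at the reactant end of the path, with C7-C6 at 2.34 Å (bond order 0.04), C1-C2 at 2.03 Å (0.22), C7-C2 at 1.46 Å (1.03). Keep your eye on all three distances as you go on, and ask where the top is. Here the transition state lies at 42% of the stretch of the path in which the bonds change. How do the three bonds stand relative to each other up there? You get two statements: at the transition state, C7-C2 is less advanced than C1-C2, and at the transition state, C7-C6 is further along than C7-C2.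

How high is the top? The path's own value is a 68.8 kcal/mol barrier in electronic energy above the minimum at the reactant end of the path at B3LYP-D3(BJ)/def2-SVP in the gas phase. Beside it, on the same geometries, stands a 65.5 kcal/mol barrier in electronic energy above the minimum at the reactant end of the path at ωB97M-V/def2-TZVP//B3LYP-D3(BJ)/def2-SVP in the gas phase.

Next, the question of sequence. Take the aldehyde carbon and its two bonds: along the path C7-C2 lags behind C1-C2. Take the methylene carbon and its two bonds: along the path C7-C6 changes before C7-C2. Does the path pause anywhere between these events? In the computed profile the path has a single stage.

Finally go to the product end. Look at the small ring, at the aldehyde carbon on its new neighbour, and at the distance to the methylene carbon it has left; there, at 99% of the stretch of the path in which the bonds change the electronic energy at B3LYP-D3(BJ)/def2-SVP in the gas phase is 33.7 kcal/mol above the minimum at the reactant end of the path, with C7-C6 at 1.49 Å (bond order 0.96), C1-C2 at 1.47 Å (1.03), C7-C2 at 2.19 Å (0.15).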